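How far have the two new bonds come at the transition state of this step, and how high is the climb to it? The step as drawn is `Brc1ccc([C:1]#[N+:7][CH2-:8])cc1.Fc1cc(F)cc([C:3]#[N:5])c1>>Fc1cc(F)cc([C:3]2=[N:5][CH2:8][N:7]=[C:1]2c2ccc(Br)cc2)c1`. As drawn, from left to right, this step is a 1,3-dipolar cycloaddition of a nitrile ylide to a cyano group. Partner A is `[CH2-:8][N+:7]#[C:1]c1ccc(Br)cc1`, which bears C1, N7 and C8, and partner B is `[N:5]#[C:3]c1cc(F)cc(F)c1`, which bears C3 and N5.

The answer starts from the drawn structures. Two bonds form: C1-C3 and C8-N5. C1 carries the benzene ring with the bromine, and C3 carries the benzene ring with the two fluorines. C8 is a methylene end with a formal negative charge, and it is bonded to N7, which holds the formal positive charge. The product contains a five-membered ring with two nitrogens in it. C3-N5, a triple bond in the cyano group of partner B, drops to a double bond, and so does the C1-N7 triple bond of partner A.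

Three questions are open. How do the two new bonds compare at the transition state? Which partner gives electrons to the other? What does it cost to bend each partner into shape?

By bond order is meant the Wiberg bond order in the IAO basis, by charge the IAO charge, at B3LYP-D3(BJ)/def2-SVP. The optimised saddle point has 2.25 Å for C1-C3 and 2.34 Å for C8-N5 at the transition state. The bond order of C1-C3 at the transition state, 0.27, and that of C8-N5, 0.24, are about the same. C1-C3 and C8-N5 are about equally far along at the transition state. Inside the two partners, the same structure has C3-N5 with a bond order of 2.57 at the transition state and C8-N7 with a bond order of 1.52.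

Where does this point lie between reactant and product? The two forming bonds have made 24% of their change in bond order on average, and this is an early transition state. The path runs in one stage.

Now the flow of electrons. At the saddle point, partner A has given up 0.20 e of charge at the transition state, and partner B has taken up 0.20 e of charge at the transition state. The frontier orbitals of the separate partners give a matching direction: the gap from the HOMO of partner B to the LUMO of partner A at B3LYP-D3(BJ)/def2-SVP, 5.9 eV, is larger than the gap from the HOMO of partner A to the LUMO of partner B at B3LYP-D3(BJ)/def2-SVP, 3.5 eV.

The energies come next. The setting, unless another is named: free energy (harmonic, 1 M), PBE0-D3(BJ)/def2-SVP//B3LYP-D3(BJ)/def2-SVP, the gas phase, with a barrier measured from the separated molecules. For the cost of reaching this geometry, the 13.1 kcal/mol of electronic energy to distort partner A, the 7.8 kcal/mol of electronic energy to distort partner B and the electronic interaction energy of -18.1 kcal/mol between them add up to the barrier of 2.8 kcal/mol in electronic energy above the separated molecules at B3LYP-D3(BJ)/def2-SVP in the gas phase. As free energy, the calculation arrives at a 12.7 kcal/mol barrier in free energy (harmonic, 1 M) above the separated molecules at PBE0-D3(BJ)/def2-SVP//B3LYP-D3(BJ)/def2-SVP in the gas phase. The step closes with a reaction energy that comes to -55.5 kcal/mol in free energy (harmonic, 1 M) between the separate, relaxed molecules of the two sides at PBE0-D3(BJ)/def2-SVP//B3LYP-D3(BJ)/def2-SVP in the gas phase. With the geometries unchanged, a better level, ωB97M-V/def2-TZVP, gives this step an electronic barrier of 5.7 kcal/mol and a reaction energy of -48.7 kcal/mol in free energy.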